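The groups on the reacting atoms can be read straight off the drawing of the step: `C/[C:9](C(=[OH+])[CH:8]=[CH2:6])=[CH:1]\Cl>>C[C:9]1=C(O)[CH+:8][CH2:6][C@@H:1]1Cl`. As drawn, from left to right, this step is a Nazarov cyclisation.

The reactant `[CH2:6]=[CH:8]C(=[OH+])/[C:9](C)=[CH:1]/Cl` is a ketone protonated on oxygen, and the positive charge is drawn on that oxygen. Its carbonyl carbon, which has no label, stands between two alkene arms. One arm is a plain vinyl group: C8 bears one hydrogen and is bonded to the carbonyl carbon, and C6 is the methylene end with two hydrogens. The other arm is substituted at both of its carbons. C9 is bonded to the carbonyl carbon and bears a methyl group, and C1 bears one hydrogen and a chlorine atom. Across the C9-C1 double bond, the chlorine stands on the same side as the methyl group. C6 and C1 are the outer ends of the two arms, and the chain from one to the other runs through five carbons, counting both ends, so a bond between them closes a five-membered ring.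

The new bond is C6-C1. In the same step, C6-C8 drops to a single bond and C9-C1 drops to a single bond. In the product `C[C:9]1=C(O)[CH+:8][CH2:6][C@@H:1]1Cl`, that new ring is all carbon. C1 now holds chlorine, hydrogen, C6 and C9, and it is drawn as a stereocentre. The ring double bond joins C9, with its methyl group, to the carbon that now bears a hydroxyl group, and the positive charge is drawn on C8.

Gas phase, electronic energies, barriers from the reactant at its lowest located minimum; the geometries come from B3LYP-D3(BJ)/def2-SVP. From M06-2X/def2-TZVP to ωB97M-V/def2-TZVP this step's barrier goes from 18.1 kcal/mol to 17.1 kcal/mol: by -1.0 kcal/mol. Its class, 133 steps computed alike, has a median of -0.7 kcal/mol for that change, with eight of ten from -1.4 kcal/mol to -0.2 kcal/mol: this step lies inside that span. In eight of ten or more of these steps the class's median, added to the barrier at M06-2X/def2-TZVP, gave the barrier at ωB97M-V/def2-TZVP to within 0.7 kcal/mol: on a next step of the class computed alike allow for that much. For this step too the sum came within the allowance: 17.4 kcal/mol, 0.3 kcal/mol from its barrier at ωB97M-V/def2-TZVP; without the median added the miss is 1.0 kcal/mol; this step is itself among the 133 steps counted.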